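Take a look at the drawing and read off the groups on the reacting atoms: `CC[C:9]#[N+:5][N-:2]C.N#C[C:6](C#N)=[CH2:4]>>CC[C:9]1=[N:5][N:2](C)[C:6](C#N)(C#N)[CH2:4]1`. The step drawn here, read from left to right, is a 1,3-dipolar cycloaddition of a nitrile imine to an alkene.

You have two molecules here. The left one, `CC[C:9]#[N+:5][N-:2]C`, is the nitrile imine, and its reacting atoms form a chain: C9, N5 and N2. What sits on C9? An ethyl group, beside its triple bond to N5. What sits on N2? A methyl group. As drawn, N5 carries the formal positive charge and N2 the formal negative charge, and a single bond joins these two nitrogens. The right one, `[CH2:4]=[C:6](C#N)C#N`, is the alkene, with its double bond between C4 and C6. What does each of those carbons carry? C4 is a methylene end with two hydrogens, and C6 carries two cyano groups and no hydrogen.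

Which bonds must change? Two new bonds form, and they join the ends of the chain to the two alkene carbons. C9-C4 forms, linking the carbon with the ethyl group to the methylene end. N2-C6 forms, linking the nitrogen with the methyl group to the carbon with the two cyano groups. C9-N5 drops from a triple to a double bond, and C4-C6 drops to a single bond. What do you get? A five-membered ring with no formal charges: C9 bears the ethyl group and a double bond to N5, N2 bears its methyl group, C6 bears both cyano groups, and C4 is a ring methylene.

Geometries from B3LYP-D3(BJ)/def2-SVP; on them electronic energies in the gas phase, barriers from the complex of the two partners. At B3LYP-D3(BJ)/def2-SVP the saddle point lies 10.7 kcal/mol below the separated molecules and above the complex to which they first bind, 10.8 kcal/mol below them: the barriers here count from that complex. One caution: in a basis of this size each partner borrows the other's basis functions once the two are close, which lowers the complex and the transition state by a few kcal/mol against the separated molecules (basis-set superposition). From B3LYP-D3(BJ)/def2-SVP to B3LYP-D3(BJ)/def2-TZVP this step's barrier goes from 0.1 kcal/mol to 0.3 kcal/mol: by +0.2 kcal/mol. The 285 steps of its class computed alike show +0.7 kcal/mol in the median for that change, eight of ten between +0.1 kcal/mol and +1.5 kcal/mol: this step lies inside that span. Add the class's median to a barrier at B3LYP-D3(BJ)/def2-SVP: in eight of ten or more of these steps the sum lay within 0.8 kcal/mol of the barrier at B3LYP-D3(BJ)/def2-TZVP; on a next step of the class allow for as much. For this step too the sum came within the allowance: 0.8 kcal/mol, 0.5 kcal/mol from its barrier at B3LYP-D3(BJ)/def2-TZVP; with nothing added the two barriers lie 0.2 kcal/mol apart; this step is itself among the 285 steps counted.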